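Let us begin with what the forecaster can see, and what stays hidden. It sees the two drawn molecules, the list of bonds that change, and the question put to it. It sees no energy, no optimised geometry, no orbital of the calculation. On the board we write the whole step as `[CH:2]#[N+:8][CH2-:3].O=[N+]([O-])/[CH:1]=[CH:4]/C(F)(F)F>>O=[N+]([O-])[C@H:1]1[CH:2]=[N:8][CH2:3][C@@H:4]1C(F)(F)F`. To fix the names, partner A is `[CH:2]#[N+:8][CH2-:3]`, which bears C2, C3 and N8, and partner B is `O=[N+]([O-])/[CH:1]=[CH:4]/C(F)(F)F`, which bears C1 and C4. In partner A the atoms C2, N8 and C3 stand in a row, with a formal positive charge on N8 and a formal negative charge on C3. In partner B the nitro group sits on C1 and the trifluoromethyl group on C4. C2-C1 forms and C3-C4 forms, so a five-membered ring closes in the product.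

Now the reasoning from the drawings. The forecaster reasoned that partner A would act as a strong nucleophile, and it thought, probably mistakenly, that C3 would be its most nucleophilic atom, which in a simple nitrile ylide is usually the nitrile carbon, here C2. The forecaster judged that partner B, with two withdrawing groups, should be a very good acceptor. It reasoned that C4 should be the electrophilic carbon, since attack there would put negative charge on the carbon that bears the nitro group. From this pairing the forecaster expected C3-C4 to be the more advanced contact at the saddle point, and it expected C2-C1 to be still long there. The forecaster argued that such a match of nucleophile and acceptor should leave only a small positive barrier, and that the dispersion correction would take it down further. With so small a climb, the transition state was expected to lie near the reactant side of the path.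

We turn to the optimised saddle point, and we take the geometry before anything else. It is a proper saddle point, with a single imaginary frequency of 237i cm-1. We look at the bond on the nitro side of partner B and find C2-C1 measuring 2.47 Å at the transition state. The forecast of 2.70 Å for C2-C1 came out 0.23 Å too long. On the trifluoromethyl side the optimised structure has C3-C4 measuring 2.52 Å. For this second distance, the forecast of 2.20 Å for C3-C4 came out 0.32 Å too short. Setting the two side by side, C2-C1 at the transition state, 2.47 Å, is shorter than C3-C4, 2.52 Å.

How far have the bonds themselves come? A word on the measure: by bond order is meant the Wiberg bond order in the IAO basis, at B3LYP-D3(BJ)/def2-SVP. In these terms the bond order of C2-C1 at the transition state, 0.19, and that of C3-C4, 0.20, are about the same. Against the product as the end point, on average the two forming bonds stand at 16% of their change in bond order at the transition state. Where the saddle point lies along the path is then the question, and the blind forecast that the transition state would be early holds: the saddle point is early.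

The orbitals of the separate partners are the next thing we write up. In the calculation the gap from the HOMO of partner A to the LUMO of partner B at B3LYP-D3(BJ)/def2-SVP, 2.4 eV, is smaller than the gap from the HOMO of partner B to the LUMO of partner A at B3LYP-D3(BJ)/def2-SVP, 8.2 eV.

That leaves the height of the saddle point. We need a convention before any energy goes on the board: what follows is electronic energy at B3LYP-D3(BJ)/def2-TZVP on geometries from B3LYP-D3(BJ)/def2-SVP in the gas phase wherever nothing else is named, with each barrier counted from the separated molecules. We can split the climb into what each partner pays and what the pair gets back. On the paying side, the electronic distortion energy of partner A at B3LYP-D3(BJ)/def2-SVP in the gas phase, 6.9 kcal/mol, is larger than that of partner B, 4.4 kcal/mol. Against this stands an electronic interaction energy of -19.1 kcal/mol between the two distorted partners at the transition state at B3LYP-D3(BJ)/def2-SVP in the gas phase. The end of the path is marked by a reaction energy in electronic energy between the separate, relaxed molecules of the two sides at B3LYP-D3(BJ)/def2-TZVP//B3LYP-D3(BJ)/def2-SVP in the gas phase that comes to -70.9 kcal/mol. Across the methods we have tried, with the saddle point and the minima on both sides kept as optimised at B3LYP-D3(BJ)/def2-SVP, the barrier in electronic energy above the separated molecules in the gas phase comes to -7.7 kcal/mol at B3LYP-D3(BJ)/def2-SVP, -1.7 kcal/mol at B3LYP/6-31G(d), -5.0 kcal/mol at ωB97X-D/6-311+G(d,p), -2.8 kcal/mol at ωB97X-D/def2-TZVP and -5.2 kcal/mol at B3LYP-D3(BJ)/def2-TZVP. The blind forecast of 5.0 kcal/mol for the barrier in electronic energy above the separated molecules at B3LYP-D3(BJ)/def2-TZVP//B3LYP-D3(BJ)/def2-SVP in the gas phase came out 10.2 kcal/mol too high. B3LYP-D3(BJ)/def2-TZVP puts this step's reaction energy too high: on the same geometries ωB97M-V/def2-TZVP gives -82.2 kcal/mol.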